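How high is the barrier on each of the four paths by which the diene `[CH2:9]=[CH:6]/[CH:1]=[CH:5]/F` and the aldehyde `C[Si](C)(C)C[CH:2]=[O:8]` can join in a cycloaddition, and in what do the four transition states differ?

The bonds change in a ring of six atoms: C5, C1, C6 and C9 of the diene, with C2 and O8 of the carbonyl group. The fork lies in which end of the diene meets which end of the carbonyl group. The ortho pair of paths is drawn as `F/[CH:5]=[CH:1]/[CH:6]=[CH2:9].C[Si](C)(C)C[CH:2]=[O:8]>>C[Si](C)(C)C[C@@H:2]1[C@H:5](F)[CH:1]=[CH:6][CH2:9][O:8]1`. Here C5-C2 and C9-O8 form, C2-O8 drops to a single bond, C5-C1 and C6-C9 drop to single bonds, and C1-C6 rises to a double bond. Fluorine then stands on the ring carbon bonded to C2, and the two ortho products are `C[Si](C)(C)C[C@H:2]1[O:8][CH2:9][CH:6]=[CH:1][C@H:5]1F` by the endo path and `C[Si](C)(C)C[C@@H:2]1[O:8][CH2:9][CH:6]=[CH:1][C@H:5]1F` by the exo path. In the meta pair, C2 and O8 trade partners, as `F/[CH:5]=[CH:1]/[CH:6]=[CH2:9].C[Si](C)(C)C[CH:2]=[O:8]>>C[Si](C)(C)C[C@@H:2]1[CH2:9][CH:6]=[CH:1][C@H:5](F)[O:8]1` draws it. Now C9-C2 and C5-O8 form, and fluorine stands on the ring carbon bonded to O8. The two meta products are `C[Si](C)(C)C[C@@H:2]1[CH2:9][CH:6]=[CH:1][C@H:5](F)[O:8]1` by the endo path and `C[Si](C)(C)C[C@H:2]1[CH2:9][CH:6]=[CH:1][C@H:5](F)[O:8]1` by the exo path. Within each pair the bonds are the same, the paths go by the names endo and exo, and the products differ in the configuration at C2.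

Three things are open. How long are the new bonds at each transition state? How high is each barrier from the common zero? How far has each path come at its transition state?

By bond order is meant the Wiberg bond order in the IAO basis, by charge the IAO charge, at B3LYP-D3(BJ)/def2-SVP. On the ortho side the optimised structures have C5-C2 at 2.05 Å and C9-O8 at 1.99 Å at the transition state of the endo ortho path, beside C5-C2 at 2.07 Å and C9-O8 at 1.98 Å at the transition state of the exo ortho path. On the meta side they have C9-C2 at 2.08 Å and C5-O8 at 1.98 Å at the transition state of the endo meta path, beside C9-C2 at 2.10 Å and C5-O8 at 1.99 Å at the transition state of the exo meta path.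

For the energies, here the level is ωB97M-V/def2-TZVP//B3LYP-D3(BJ)/def2-SVP in the gas phase, energies are told in electronic energy and a barrier is measured from the separated molecules, save where something else is named. Set side by side, in rising order of the barrier in electronic energy above the separated molecules at ωB97M-V/def2-TZVP//B3LYP-D3(BJ)/def2-SVP in the gas phase: the endo meta path, 24.6 kcal/mol; the exo meta path, 25.9 kcal/mol; the endo ortho path, 28.4 kcal/mol; the exo ortho path, 29.8 kcal/mol. Within the meta pair, the barrier in electronic energy above the separated molecules at ωB97M-V/def2-TZVP//B3LYP-D3(BJ)/def2-SVP in the gas phase of the endo meta path lies 1.3 kcal/mol below that of the exo meta path, and the endo meta path is favoured over the exo meta path, of the paths computed. Between the two endo paths, the barrier in electronic energy above the separated molecules at ωB97M-V/def2-TZVP//B3LYP-D3(BJ)/def2-SVP in the gas phase of the endo ortho path lies 3.8 kcal/mol above that of the endo meta path. The series as a whole spans a range of 5.2 kcal/mol between the lowest and the highest value of the barrier in electronic energy above the separated molecules at ωB97M-V/def2-TZVP//B3LYP-D3(BJ)/def2-SVP in the gas phase in the series.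

Next comes the position of each transition state along its path. On the ortho side, the transition state of the endo ortho path is central, and the transition state of the exo ortho path is central. On the meta side, the transition state of the endo meta path is early, and the transition state of the exo meta path is early.

What charges stand on the two ends of the diene at these structures? The ortho side has a charge of 0.13 e on C5 at the transition state of the endo ortho path and a charge of -0.13 e on C9, and beside these stand a charge of 0.14 e on C5 at the transition state of the exo ortho path and a charge of -0.13 e on C9. The meta side has a charge of 0.30 e on C5 at the transition state of the endo meta path and a charge of -0.31 e on C9, and beside these stand a charge of 0.30 e on C5 at the transition state of the exo meta path and a charge of -0.31 e on C9. What of the carbonyl atoms? The endo ortho structure carries a charge of 0.16 e on C2 at the transition state of the endo ortho path and a charge of -0.45 e on O8, and the endo meta structure carries a charge of 0.18 e on C2 at the transition state of the endo meta path and a charge of -0.47 e on O8.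

Now the reaction energies. In rising order of the reaction energy in electronic energy between the separate, relaxed molecules of the two sides at ωB97M-V/def2-TZVP//B3LYP-D3(BJ)/def2-SVP in the gas phase: the exo meta path, -34.4 kcal/mol; the endo meta path, -31.3 kcal/mol; the exo ortho path, -25.7 kcal/mol; the endo ortho path, -23.8 kcal/mol. Does the reaction energy go along with the barrier here? Among the four paths, in four of the six pairs that differ in both, the lower barrier in electronic energy above the separated molecules at ωB97M-V/def2-TZVP//B3LYP-D3(BJ)/def2-SVP in the gas phase goes with the lower reaction energy between the separate, relaxed molecules of the two sides, in the other two with the higher: the two do not go one way together.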